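`C[C:9]1=[C:2](Oc2ccccc2)[C@H:6]2CC[C@@H:3]1[C:1]2=[O:4]>>C[C:9]1=[CH:3]CC[CH:6]=[C:2]1Oc1ccccc1.[C-:1]#[O+:4]`

`C[C:9]1=[C:2](c2ccccc2)[C@@H:6]2CC[C@H:3]1[C:1]2=[O:4]>>C[C:9]1=[CH:3]CC[CH:6]=[C:2]1c1ccccc1.[C-:1]#[O+:4]`

Read from left to right, both reactions drawn here are of one class: each is a cheletropic loss of carbon monoxide from a cyclic ketone to a diene.

What stays the same in both reactions is the carbon frame and the set of bonds that change. The phenoxy member, drawn first, and the phenyl member, drawn second, each start from a bicyclic ketone: a six-membered carbon ring spanned by a one-carbon carbonyl bridge. The bridge atom is C1, double-bonded to O4, and it joins the bridgehead atoms C3 and C6. C3 is bonded to C9 and C6 to C2; C9 and C2 share the ring's double bond, and C9 carries a methyl group. Two methylene groups complete the ring between C3 and C6.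

In both members two bonds break, C6-C1 and C3-C1, and no new bond joins atoms that were apart. C6-C2 rises to a double bond, C9-C3 rises to a double bond, C1-O4 rises to a triple bond, and C2-C9 drops to a single bond.

The one group that is changed stands on C2. The phenoxy member has a benzene ring joined to C2 through an oxygen atom; the phenyl member has a benzene ring joined to C2 directly, carbon to carbon. C2 keeps its three neighbours and loses no bond to any of them. It is bonded to C6, an atom that loses its bond to C1.

Each reaction gives carbon monoxide, made up of C1 and O4, and a cyclohexadiene that keeps the methyl group on C9 and the varied group on C2.

Gaps of 1.0 kcal/mol or less are left uncalled; the geometries come from B3LYP-D3(BJ)/def2-SVP for both kinds of energy, the harmonic frequencies from the same level; either member's barrier starts from the reactant at its lowest located minimum; every barrier below is computed at B3LYP-D3(BJ)/def2-SVP in the gas phase; the zero-point-corrected energy is the electronic energy plus the zero-point energy of the harmonic vibrations.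

The phenoxy member's barrier stands at 33.8 kcal/mol and the phenyl member's at 36.6 kcal/mol in electronic energy; the phenoxy member's is the lower by 2.8 kcal/mol.

The barriers in the zero-point-corrected energy are 31.2 kcal/mol for the phenoxy member and 34.0 kcal/mol for the phenyl member; the gap is 2.8 kcal/mol, and the lower barrier is the phenoxy member's.

Between electronic energy and the zero-point-corrected energy the two barriers move by -2.6 kcal/mol (the phenoxy member) and -2.6 kcal/mol (the phenyl member); the gap, the phenyl member's barrier less the phenoxy member's, stays at +2.8 kcal/mol: no move, to the tenth.

Across 320 counted pairs of 264 reactions in this class, the sizes of the moves have these medians: 2.6 kcal/mol for a barrier, 0.1 kcal/mol for a gap; for eight of ten gaps the move is 0.2 kcal/mol or less; the order that is called in electronic energy, in 131 pairs, stands in the zero-point-corrected energy in 125, is turned round in none and is too close to call in 6; the count holds this pair too.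

Turning to a further pair of the class, the gap in the zero-point-corrected energy is estimated as the gap in electronic energy, plus or minus 0.2 kcal/mol in eight cases of ten; against a gap's 0.1 kcal/mol, a barrier's own median move is 2.6 kcal/mol: twice as much or more; the 0.2 kcal/mol comes from the spread of the gaps' moves and holds nothing of the error of the harmonic treatment.

This pair's own move of the gap, 0.0 kcal/mol, lies within the 0.2 kcal/mol of eight in ten; the pair's order holds: the phenoxy member has the lower barrier in electronic energy and in the zero-point-corrected energy.

How often such an estimate holds was counted on some computed cases of the class; for further cases it may hold less often.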